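Problem. Take the step `O[C:7](O)([O:1][CH3:3])[CH3:5]>>O[C-:7](O)[O+:1]=[CH2:3].[CH4:5]`, in which the reactant `COC(C)(O)O` gives `C=[O+][C-](O)O` and methane. How high is the barrier above the reactant, and where between reactant and products does the transition state stand? The saddle point and the energies are the RGD1 data set's: electronic energies at B3LYP-D3/TZVP in the gas phase, each side as the set optimised it, each molecule on its own. The set assigned the saddle point to this reaction with a trained classifier and reports no path followed from it at a DFT level. Bond orders (Wiberg, IAO basis) and IAO charges are ours, at B3LYP-D3(BJ)/def2-SVP on the set's geometries.

Solution. What has to be known at the start is which bonds change. In the reactant C5 is the methyl carbon on C7, and H3 sits on the methoxy carbon C3. In the products the former H3 is bonded to C5. So C7-C5 breaks, C3-H3 breaks, and C5-H3 forms. The reacting atoms C7, O1, C3, H3 and C5 form a ring of five atoms at the transition state.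

What would one expect for the height? The forecaster reasoned that a strong carbon-carbon bond and a carbon-hydrogen bond both have to break. It reasoned that the departing methyl group should overlap poorly with the hydrogen it takes up. The forecaster thought the oxygen substituents on C7 and O1 next to C3 would ease the cost somewhat. For the hydrogen, the forecaster pictured an atom shared about evenly between C3 and C5, and it expected the bond to C5 to be slightly the longer one.

How high, then? The saddle point has a barrier above the reactant that comes to 90.7 kcal/mol. The blind forecast of 92.0 kcal/mol for the barrier came out 1.3 kcal/mol too high, which counts as a hit.

What do the products cost? The computed energies show a reaction energy that comes to 78.0 kcal/mol. For the way back there remains a 12.7 kcal/mol reverse barrier above the separate products.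

Where is the hydrogen? The optimised structure has lengths of 1.31 Å for C5-H3 and 2.41 Å for C7-C5 and 1.51 Å for C3-H3 at the transition state. On the forming bond: the forecast of 1.42 Å for C5-H3 came out 0.11 Å too long, which counts as a hit. The forecast of 1.38 Å for C3-H3 came out 0.13 Å too short, which counts as a hit. The guess that C5-H3 would be slightly longer than C3-H3 did not hold, however: it is the shorter of the two.

How far have the bonds changed? In bond order, on average the three forming and breaking bonds stand at 64% of their change in bond order. On position, the transition state is late.

The answer: a barrier of 90.7 kcal/mol above the reactant at B3LYP-D3/TZVP; a late transition state.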